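How far off was a forecast made from the drawn structures alone for this step, item by item?

Let us begin with what the forecaster had in front of it. It could see the structures, the bonds that change, the level and the medium. It could see no number of the calculation: no energy, no length, no bond order. Keep that view for a moment and read the drawing as it did.

The reaction as drawn runs `C[C:7]1=[C:1](C(F)F)[CH2:5][O:4][S@@:8](=O)[CH2:6]1>>C[C:7]([C:1](C(F)F)=[CH2:5])=[CH2:6].O=[S:8]=[O:4]`. As drawn, from left to right, this step is a retro-hetero-Diels-Alder loss of sulfur dioxide from a sultine to a diene.

Go through the left side atom by atom. The ring holds six atoms: C7, C1, C5, O4, S8 and C6. C7 and C1 share the ring's double bond. C7 carries a methyl group and C1 carries a difluoromethyl group. C5 and C6 are the two methylene carbons of the ring, C5 bound to O4 and C6 bound to S8. S8 carries a second oxygen outside the ring. On the right side stand two molecules, a diene and sulfur dioxide.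

To get from left to right, two bonds break: C6-S8 and C5-O4. C7-C1 drops to a single bond, while C6-C7 and C1-C5 each rise to a double bond. O4-S8 gains double-bond character. Follow the atoms into the products: C5 and C6 become the two methylene ends of the diene, the methyl group and the difluoromethyl group stay on C7 and C1, and S8 leaves with both its oxygens as sulfur dioxide.

Now listen to how the forecaster reasoned from this drawing. The forecaster reasoned that the step would cost energy on the electronic surface. The forecaster argued that two strong single bonds would be traded for two pi bonds and a free small molecule. A transition state on such a step should lie late and should look like the products.

The two breaking bonds should stretch unequally. The forecaster judged the carbon-sulfur bond to be the weaker and longer of the two in the reactant. The carbon-sulfur bond was expected to stretch further at the saddle point, and the carbon-oxygen bond was expected to trail it. From this the forecaster inferred a definite length for each of them.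

The substituents should help as well. The forecaster thought the methyl group and the difluoromethyl group would favour the transition state, since both would sit on the developing double bonds. The forecaster concluded that the substitution should pull the barrier down a bit.

With that, the structures have said what they can, and the calculation takes over. Begin with the two bonds that break.

Take the carbon-sulfur bond: the optimised structures have C6-S8 measuring 1.90 Å at the reactant end of the path and C6-S8 measuring 2.30 Å at the transition state. The forecast of 2.45 Å for C6-S8 came out 0.15 Å too long, which counts as a hit.

Its partner in the ring, the carbon-oxygen bond, shows C5-O4 measuring 1.44 Å at the reactant end of the path and C5-O4 measuring 1.94 Å at the transition state. The forecast of 2.05 Å for C5-O4 came out 0.11 Å too long, which counts as a hit. The guess that the carbon-sulfur bond would stretch further does not hold, though: the carbon-oxygen bond has lengthened more at the transition state.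

Lengths give the geometry, and the next question takes a different measure: the bond orders are of Wiberg's kind, in the IAO basis and the charges are IAO charges, at B3LYP-D3(BJ)/def2-SVP. Of the two breaking bonds, the bond order of C6-S8 at the transition state, 0.41, and that of C5-O4, 0.42, are about the same. On the diene side stand a bond order of 1.39 for C6-C7 at the transition state and a bond order of 1.39 for C1-C5, with a bond order of 1.35 for C7-C1 between them. On the sulfur side the calculation has a bond order of 1.11 for O4-S8.

Now the course of the path as a whole. The path runs in one stage, and along the path C5-O4 and C6-S8 change together. As for the distance covered, C6-S8 has covered 52% of the way to its product bond order at the transition state, and C5-O4 has covered 55% of the way to its product bond order. The two breaking bonds have made 54% of their change in bond order on average. The blind forecast that the transition state would be late does not hold: the saddle point is central.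

That leaves the height of the climb. From here on, here the level is ωB97M-V/def2-TZVP//B3LYP-D3(BJ)/def2-SVP in the gas phase, energies are told in electronic energy and a barrier is measured from the minimum at the reactant end of the path, save where something else is named. The path computed for this step runs through the exo saddle point, though the endo one is lower in energy. On the geometries optimised at B3LYP-D3(BJ)/def2-SVP, the saddle point's and those of the minima on both sides, the barrier in electronic energy above the minimum at the reactant end of the path in the gas phase comes to 18.1 kcal/mol at B3LYP-D3(BJ)/def2-SVP, 17.9 kcal/mol at B3LYP-D3(BJ)/6-31G(d), 20.8 kcal/mol at PBE0-D3(BJ)/def2-TZVP, 24.3 kcal/mol at ωB97X-D/6-311+G(d,p) and 23.4 kcal/mol at ωB97M-V/def2-TZVP. The blind forecast of 27.0 kcal/mol for the barrier in electronic energy above the minimum at the reactant end of the path at ωB97M-V/def2-TZVP//B3LYP-D3(BJ)/def2-SVP in the gas phase came out 3.6 kcal/mol too high.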